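Two alkynes meet the same azide, `C=C[N:2]=[N+:8]=[N-:9]`, whose N2 carries a vinyl group; N9 is the terminal nitrogen of the azide, and N8 lies between N2 and N9. In `[CH:1]#[C:5]Cc1ncco1` the terminal alkyne carbon C1 bears hydrogen and the inner alkyne carbon C5 bears a methylene group, and that methylene carries an oxazol-2-yl ring. In `C#CCC(F)(F)F` the same methylene carries a trifluoromethyl group. Both reactions run as drawn in `C=C[N:2]=[N+:8]=[N-:9].c1coc(C[C:5]#[CH:1])n1>>C=C[n:2]1[n:8][n:9][cH:1][c:5]1Cc1ncco1` and `C=C[N:2]=[N+:8]=[N-:9].FC(F)(F)C[C:5]#[CH:1]>>C=C[n:2]1[n:8][n:9][cH:1][c:5]1CC(F)(F)F`: two bonds form, N2-C5 and N9-C1, and a new ring closes. The changed group holds none of the atoms that gain a bond. Between the group and C5 stands the methylene carbon.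

What does the exchange do to the barrier? Does it reach the two forming bonds at the transition state? Does it show in the energy of the whole reaction? Unless something else is named, an energy here is an electronic energy at ωB97M-V/def2-TZVP on geometries from B3LYP-D3(BJ)/def2-SVP in the gas phase and a barrier is counted from the separated molecules. In the calculation, going from the trifluoromethyl member to the oxazol-2-yl member lowers the barrier in electronic energy above the separated molecules at ωB97M-V/def2-TZVP//B3LYP-D3(BJ)/def2-SVP in the gas phase by 2.1 kcal/mol, from 20.2 kcal/mol to 18.1 kcal/mol.

The bond to look at now is N2-C5, which forms at the carbon bearing the methylene, and beside it N9-C1, which forms at the carbon bearing hydrogen. How long is each at the saddle point? N2-C5 at the transition state of the trifluoromethyl member, 2.22 Å, is longer than N9-C1, 2.12 Å. With the oxazol-2-yl ring on the methylene, N9-C1 at the transition state of the oxazol-2-yl member, 2.11 Å, is shorter than N2-C5, 2.24 Å.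

Lengths can be read beside the change in each bond's order, and the bond orders are of Wiberg's kind, in the IAO basis, at B3LYP-D3(BJ)/def2-SVP. Has one of the two new bonds come further in the trifluoromethyl member? Computed bond orders settle that question: at the transition state of the trifluoromethyl member, N9-C1 and N2-C5 are about equally far along. Set side by side, the two members are about the same in the N2-C5 distance, the N9-C1 distance, the mean share of their change in bond order that the two forming bonds have made and the synchronicity, all at the transition state. Where on the path does the saddle point stand? The transition state is early in both members.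

The step ends in `C=C[n:2]1[n:8][n:9][cH:1][c:5]1Cc1ncco1` and `C=C[n:2]1[n:8][n:9][cH:1][c:5]1CC(F)(F)F`, each with the vinyl group on N2 and the methylene on C5 of the new ring. For the whole step, the reaction energy in electronic energy between the separate, relaxed molecules of the two sides at ωB97M-V/def2-TZVP//B3LYP-D3(BJ)/def2-SVP in the gas phase for the oxazol-2-yl member, -73.5 kcal/mol, is lower than that for the trifluoromethyl member, -71.7 kcal/mol. The geometry optimisations carry barriers of their own, and the barrier in electronic energy above the separated molecules at B3LYP-D3(BJ)/def2-SVP in the gas phase for the trifluoromethyl member, 13.9 kcal/mol, is higher than that for the oxazol-2-yl member, 10.9 kcal/mol.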